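`C[C:8](=[O:4])[C@H:5](CC#N)[SiH:3](C)C`

The carbon C5 carries a hydrogen, a cyanomethyl group, the silicon Si3 and the carbonyl carbon C8. C8 bears a methyl group and the oxygen O4, and Si3 bears two methyl groups and a hydrogen. Si3 and O4 share no bond on the left; they are linked through C5 and C8. Drawn with its labels, the reaction is `C[C:8](=[O:4])[C@H:5](CC#N)[SiH:3](C)C>>C/[C:8]([O:4][SiH:3](C)C)=[CH:5]\CC#N`. As drawn, from left to right, this step is a 1,3-shift of a silyl group from carbon to oxygen. Across the step, Si3-O4 forms and Si3-C5 breaks, while C8-O4 drops to a single bond and C5-C8 rises to a double bond.

From these structures the forecaster pictured silicon as transiently pentacoordinate, bridging C5 and O4. It reasoned that silicon would tolerate such bridging well, so the step should run as a single concerted passage. Oxygen was thought to be a good nucleophile toward silicon, so the silicon-oxygen bond should start to form ahead of the loss of the silicon-carbon bond. The forecaster expected the strong silicon-oxygen bond and the new carbon-carbon double bond to make the step exothermic, and it reasoned that this would place the transition state early. The forecaster also expected the pentacoordinate silicon and the cyanomethyl group on C5 to temper the barrier.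

Now to the calculation. Energies are given in electronic energy at B3LYP-D3(BJ)/def2-SVP in the gas phase, unless something else is named, and a barrier is counted from the minimum at the reactant end of the path. By bond order is meant the Wiberg bond order in the IAO basis. Both contacts of Si3 matter along the way. For Si3-O4 and Si3-C5, at 1% of the stretch of the path in which the bonds change the electronic energy at B3LYP-D3(BJ)/def2-SVP in the gas phase is 10.1 kcal/mol above the minimum at the reactant end of the path, with Si3-O4 at 2.53 Å (bond order 0.08), Si3-C5 at 1.99 Å (0.78).

Where does the transition state lie? The transition state lies at 55% of the stretch of the path in which the bonds change. On the position of the saddle point: the blind forecast that the transition state would be early does not hold: the two forming and breaking bonds have made 55% of their change in bond order at the transition state, on average: by that measure (under 40% early, over 60% late) it is central; where it lies on the way, in per cent of the stretch, is another measure.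

How high does the path go? The calculation gives a barrier of 27.5 kcal/mol in electronic energy above the minimum at the reactant end of the path at ωB97M-V/def2-TZVP//B3LYP-D3(BJ)/def2-SVP in the gas phase. The path's own profile carries a barrier of 30.6 kcal/mol in electronic energy above the minimum at the reactant end of the path at B3LYP-D3(BJ)/def2-SVP in the gas phase. The blind forecast of 28.0 kcal/mol for the barrier in electronic energy above the minimum at the reactant end of the path at B3LYP-D3(BJ)/def2-SVP in the gas phase was 2.6 kcal/mol too low.

Do Si3-O4 and Si3-C5 change together or one after the other? Si3-O4 and Si3-C5 are about equally far along at the transition state. Si3-O4 reaches half of its change at 51% of the stretch of the path in which the bonds change, and Si3-C5 reaches half of its change at 53% of that stretch. The blind forecast that Si3-O4 would change before Si3-C5 along the path stays open: the calculation does not settle it. As for the shape of the path, the forecast that the path would run in one stage holds: along the path the bonds change in one stage.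

Back at Si3-O4 and Si3-C5, at 98% of the stretch of the path in which the bonds change the electronic energy at B3LYP-D3(BJ)/def2-SVP in the gas phase is 13.5 kcal/mol above the minimum at the reactant end of the path, with Si3-O4 at 1.75 Å (bond order 0.71), Si3-C5 at 2.73 Å (0.04). The point at 98% of that stretch is not the path's end: its energy stands 21.3 kcal/mol above the minimum at the product end of the path. The step has a reaction energy in electronic energy between the minima at the two ends of the path at B3LYP-D3(BJ)/def2-SVP in the gas phase that comes to -7.8 kcal/mol.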